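In the reactant `C=[CH:5][CH:7]([OH:6])C(C)O[CH:3]=[O:2]`, C7 carries one hydrogen, a hydroxyl group (O6-H6) and a vinyl group attached through its inner carbon C5, and its remaining carbon neighbour bears a methyl group and the ester oxygen of a formate. The carbonyl carbon of that formate is C3, which carries one hydrogen and the double bond to O2. The step as drawn is `C=[CH:5][CH:7](C(C)O[CH:3]=[O:2])[OH:6]>>C=[CH:5][CH:3](OC(C)[CH:7]=[O:6])[OH:2]`. The class of this step gathers steps that start from one molecule, drawn from two public data sets and recomputed at one level, in each of which, as here, a carbon-carbon bond forms, a hydrogen-oxygen bond forms, a carbon-carbon bond breaks, a hydrogen-oxygen bond breaks, a carbon-oxygen single bond becomes a double bond and a carbon-oxygen double bond becomes a single bond. In the steps of one class the same bonds change and the same ones share an atom; the members have at most 10 non-hydrogen atoms.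

Both reacting centres, the carbinol carbon C7 and the formate carbon C3, belong to one open chain, in which they are linked through the ester oxygen and the methyl-bearing carbon. C5, besides its hydrogen, is double-bonded to a terminal methylene group. Between the named atoms, C7-C5 breaks and C3-C5 forms, while O6-H6 breaks and O2-H6 forms. C7-O6 rises to a double bond and C3-O2 drops to a single bond. At the saddle point the reacting atoms C3, O2, H6, O6, C7 and C5 form a ring of six atoms. The product is open-chain, with an aldehyde group at C7, which bears one hydrogen and the double bond to O6. C3 is now a hemiacetal carbon, bearing the vinyl group, the hydroxyl group O2-H6, the chain oxygen and one hydrogen.

The two barriers told here count from the minimum at the reactant end of the path; in this class one molecule passes through the saddle point; all at B3LYP-D3(BJ)/def2-SVP, geometries and harmonic frequencies too, as an ideal gas at 298.15 K and 1 atm. A free energy of activation holds more than the electronic barrier: the changes in zero-point energy and thermal enthalpy, and the entropy change times minus the temperature. -2.8 kcal/mol: that is the correction of this step, whose barrier is 62.2 kcal/mol in electronic energy and 59.4 kcal/mol in free energy. Counted over 162 of the class's steps, the correction has a median of -2.6 kcal/mol; the middle four fifths reach from -4.0 kcal/mol to -1.5 kcal/mol; the step told here lies inside that range. With 2.6 kcal/mol taken off, the electronic barrier met the barrier in free energy within 1.4 kcal/mol in at least four of five counted steps; the same serves for a further step of the class. Applied here the rule yields 59.6 kcal/mol, the calculation 59.4 kcal/mol; that leaves 0.2 kcal/mol, which is inside the margin.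

How often such an estimate holds was counted on some computed cases of the class; for further cases it may hold less often.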